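The question: along the path of `COCc1ccc(-[c:7]2[n:5][s:9][c:6](=O)[o:1]2)cc1>>COCc1ccc([C:7]#[N+:5][S-:9])cc1.O=[C:6]=[O:1]`, which bonds give way in which sequence, and how high is the barrier?

C7 carries the benzene ring, which has a methoxymethyl group at its para position, and C7 is also bonded to N5 and O1. C6 carries the exocyclic oxygen and stands between O1 and S9. N5 is bonded to S9. The ring of the reactant has five atoms. As drawn, from left to right, this step is a loss of carbon dioxide from a 1,3,4-oxathiazol-2-one to a nitrile sulfide. Two bonds break, C7-O1 and S9-C6. On the product side C7-N5 is drawn as a triple bond and C6-O1 as a double bond.

The forecaster reasoned that the two breaking bonds were not equivalent. It judged S9-C6 to be a long, polarizable bond that would stretch cheaply. It judged C7-O1 to be a stiffer bond that would resist lengthening until the carbon dioxide fragment had largely formed. The forecaster concluded that S9-C6 would change first and that C7-O1 would break on the downhill side of a single saddle. That would mean a path in two stages through one transition state. The forecaster judged that the transition state should be central overall, with the first bond near the middle of its change and the second hardly begun. The forecaster assumed that the step would need strong heating and that this should fix its estimate of the barrier.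

Energies are given in electronic energy at B3LYP-D3(BJ)/def2-SVP in the gas phase, unless something else is named, and a barrier is counted from the minimum at the reactant end of the path. Charges are IAO charges and bond orders are Wiberg bond orders in the IAO basis.

Where does the transition state lie? The transition state comes at 48% of the stretch of the path in which the bonds change. The bonds to look at there are C7-O1 and S9-C6: at 49% of the stretch of the path in which the bonds change the electronic energy at B3LYP-D3(BJ)/def2-SVP in the gas phase is 33.7 kcal/mol above the minimum at the reactant end of the path, with C7-O1 at 2.06 Å (bond order 0.25), S9-C6 at 2.21 Å (0.51).

In which sequence do these two ring bonds give way? The blind forecast that S9-C6 would change before C7-O1 along the path does not hold: along the path S9-C6 lags behind C7-O1. C7-O1 reaches half of its change at 32% of the stretch of the path in which the bonds change, while S9-C6 reaches half of its change at 48% of that stretch.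

Do the bonds change in one sweep or in separate stages? The blind forecast that the path would run in two stages does not hold: along the path the bonds change in one stage.

What sort of transition state is it? The blind forecast that the transition state would be central does not hold: judged by how far the bond changes have come at the transition state, 62% on average (under 40% early, over 60% late), the transition state is late; the per cent of the stretch says where it lies on the way, which is another measure.

How high is the barrier? The step has to clear a 41.3 kcal/mol barrier in electronic energy above the minimum at the reactant end of the path at ωB97M-V/def2-TZVP//B3LYP-D3(BJ)/def2-SVP in the gas phase. Along the path itself, the calculation gives a 33.7 kcal/mol barrier in electronic energy above the minimum at the reactant end of the path at B3LYP-D3(BJ)/def2-SVP in the gas phase. The blind forecast of 33.0 kcal/mol for the barrier in electronic energy above the minimum at the reactant end of the path at B3LYP-D3(BJ)/def2-SVP in the gas phase came out 0.7 kcal/mol too low, which counts as a hit.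

Back on the path, the bonds to look at are again C7-O1 and S9-C6: at 99% of the stretch of the path in which the bonds change the electronic energy at B3LYP-D3(BJ)/def2-SVP in the gas phase is 19.0 kcal/mol above the minimum at the reactant end of the path, with C7-O1 at 2.49 Å (bond order 0.02), S9-C6 at 2.71 Å (0.11). At 99% of that stretch the path is not yet at its end: the energy there lies 10.5 kcal/mol above the minimum at the product end of the path. The step as a whole comes with a reaction energy of 8.5 kcal/mol in electronic energy between the minima at the two ends of the path at B3LYP-D3(BJ)/def2-SVP in the gas phase.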